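Step notes, for later use. The ylide `C[N+:3](=[CH2:4])[CH2-:9]`: N3 carries a methyl group and the two methylene ends C4 and C9, with the positive formal charge on N3, the negative one on C9, and a double bond in C4-N3. The alkyne `c1cncc([C:1]#[CH:2])c1`: C2 is the terminal carbon with its one hydrogen, and C1 carries the pyridine ring, attached at a ring carbon that has one further ring carbon between it and the ring nitrogen. On the right stands `C[N:3]1[CH2:4][CH:2]=[C:1](c2cccnc2)[CH2:9]1`. As drawn, from left to right, this step is a 1,3-dipolar cycloaddition of an azomethine ylide to an alkyne.

Two bonds are new on the product side, both carbon-carbon single bonds: C4-C2 and C9-C1. No bond breaks outright as drawn. C4-N3 drops to a single bond, and C2-C1, triple on the left, is a double bond on the right. The new ring has five atoms: N3, C4, C2, C1 and C9. In it, C1 bears the pyridine ring and C2 bears the one hydrogen, and these two carbons are the ends of the ring's double bond. C4 and C9 are both ring methylene groups on either side of N3, a neutral amine nitrogen now, and the two formal charges of the ylide are gone.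

Each reaction energy is taken between the separate, relaxed molecules of the two sides; the two levels differ in how the energy is computed, not in the structures: the geometries are those of B3LYP-D3(BJ)/def2-SVP; the energies are electronic, in the gas phase. This step's reaction energy reads -86.5 kcal/mol at B3LYP-D3(BJ)/def2-SVP and -78.6 kcal/mol at B3LYP-D3(BJ)/def2-TZVP: the reaction energy shifts by +7.9 kcal/mol. Among the 482 steps counted for this class, the shift has its median at +7.2 kcal/mol; +5.8 kcal/mol to +8.2 kcal/mol holds eight of ten; this step, one of those counted, lies inside that span. As to a further step of the class, the reaction energy at B3LYP-D3(BJ)/def2-TZVP is estimated as the one at B3LYP-D3(BJ)/def2-SVP plus 7.2 kcal/mol, usually to within 1.4 kcal/mol, that span's farthest reach from its median; the margin tells how well the one level can stand in for the other in this class, not how accurate either is. Applied to this step, the rule turns -86.5 kcal/mol into -79.3 kcal/mol (plus 7.2 kcal/mol); the calculation at B3LYP-D3(BJ)/def2-TZVP has -78.6 kcal/mol; the two values lie 0.7 kcal/mol apart, inside the margin.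

How often such an estimate holds was counted on some computed cases of the class; for further cases it may hold less often.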